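On `[H]/[N:7]=[CH:2]\CO` the reacting carbon C2 carries a hydroxymethyl group and one hydrogen, and it is double-bonded to N7, which bears a hydrogen of its own. In `N[CH2:5][CH2:6][OH:9]` the reacting carbon C5 carries the amino group. Its neighbour C6 carries the hydroxyl group, with O9 bonded to H9.

Which bonds must change to reach the products? Two bonds form: C5-C2 and N7-H9. Two bonds break: C5-C6 and O9-H9. C6-O9 rises to a double bond, and C2-N7 drops to a single bond. One product is `[CH2:6]=[O:9]`, built from C6 and O9. The other is `N[CH2:5][CH:2]([NH2:7])CO`, in which the carbon bearing the amino group is now attached to C2.

How are the reacting atoms arranged at the saddle point? In the calculation they form a ring of six atoms: C2, C5, C6, O9, H9 and N7. This saddle point and the minima on both sides were optimised at B3LYP-D3(BJ)/def2-SVP, and each other level here is a single point on those structures.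

How high is the barrier at each level? The level is B3LYP-D3(BJ)/def2-SVP in the gas phase and the energies are given in electronic energy, unless something else is named; a barrier is counted from the separated molecules. The optimised saddle point has a barrier in electronic energy above the separated molecules at B3LYP-D3(BJ)/def2-SVP in the gas phase that comes to 54.8 kcal/mol. One single point on that structure yields a barrier in electronic energy above the separated molecules at M06-2X/def2-TZVP//B3LYP-D3(BJ)/def2-SVP in the gas phase that comes to 66.0 kcal/mol. A second single point yields a barrier in electronic energy above the separated molecules at ωB97M-V/def2-TZVP//B3LYP-D3(BJ)/def2-SVP in the gas phase that comes to 66.9 kcal/mol.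

What is the reaction energy at each level? The geometry's own level gives a reaction energy of -5.8 kcal/mol in electronic energy between the separate, relaxed molecules of the two sides at B3LYP-D3(BJ)/def2-SVP in the gas phase. The next level gives a reaction energy of -2.3 kcal/mol in electronic energy between the separate, relaxed molecules of the two sides at M06-2X/def2-TZVP//B3LYP-D3(BJ)/def2-SVP in the gas phase. The remaining level gives a reaction energy of -3.4 kcal/mol in electronic energy between the separate, relaxed molecules of the two sides at ωB97M-V/def2-TZVP//B3LYP-D3(BJ)/def2-SVP in the gas phase.

How far does each single-point barrier stand from the value at the geometry's own level? Going from B3LYP-D3(BJ)/def2-SVP to M06-2X/def2-TZVP//B3LYP-D3(BJ)/def2-SVP, in electronic energy in the gas phase, raises the barrier, counted from the separated molecules, by 11.2 kcal/mol. And with the remaining level, going from B3LYP-D3(BJ)/def2-SVP to ωB97M-V/def2-TZVP//B3LYP-D3(BJ)/def2-SVP, in electronic energy in the gas phase, raises the barrier, counted from the separated molecules, by 12.1 kcal/mol.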